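I read the structures as drawn. `c1(c[n:1]ncc1)-c1nc(-c2ccccc2)[nH]c1-c1ccc(c(O)c1)Cl.[CH2:3]([Br:5])c1ccc(F)cc1>>c1c(-c2[nH]c(c(-c3ccn[n+:1](c3)[CH2:3]c3ccc(cc3)F)n2)-c2ccc(Cl)c(O)c2)cccc1.[Br-:5]` N1 is a ring nitrogen of a six-membered ring, bonded to a second ring nitrogen on one side and to a ring carbon on the other. That ring carbon bears no substituent, and its next neighbour in the ring carries the imidazole ring. C3 is a methylene carbon. It bears Br5 and a benzene ring with fluorine in the para position. N1-C3 forms and C3-Br5 breaks. In the product N1 carries a positive formal charge, and Br5 stands alone as bromide. As drawn, the step is an SN2 attack on an alkyl halide by the ring nitrogen of a pyridine-type heteroarene.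

So I have one saddle point to think about. How high is its barrier? In which kind of energy do I quote it? From what do I count it? I need one convention before I touch a number. I fix the setting: gas-phase electronic energy, with barriers counted from the isolated molecules, unless noted. Both geometries and energies were taken from a neural network potential, OrbMol v2.

Now I commit to the plain number. The step has a 19.3 kcal/mol barrier, in electronic energy, above the isolated molecules. The barrier is that of one initial conformer.

Next I go from bare electronic energy to free energy. Free energy here treats low modes after Grimme: each vibration's entropy lies between that of a harmonic oscillator and that of a free rotor, the softer vibrations lying closer to the rotor, while zero-point energy and enthalpy stay harmonic. Free energy (Grimme's treatment of low modes, at 298 K and 1 atm) instead of electronic energy raises the barrier from the isolated molecules by 15.0 kcal/mol. That leaves the step with a 34.3 kcal/mol barrier, in free energy, above the separate molecules.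

Now I turn to the zero of the count. Two partners offer two zeros. Counting from the complex of both partners instead of the separate molecules puts 9.2 kcal/mol on the electronic barrier. I write that count down as a 28.5 kcal/mol barrier, in electronic energy, above the complex of both partners. In free energy the same count comes to a 29.6 kcal/mol barrier, in free energy, above the partners' complex. The potential imitates ωB97M-V with def2-TZVPD.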